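In `C[C:5]1=[C:2](Br)[CH2:8][CH:10]=[CH:3][CH2:7]1>>C[c:5]1[c:2](Br)[cH:8][cH:10][cH:3][cH:7]1.[H][H]` one bond has to be made and two broken: H8-H7 forms, while H8-C8 and C7-H7 break. As drawn, from left to right, this step is a loss of dihydrogen from a cyclohexa-1,4-diene to an arene. The reactant is a six-membered carbon ring with two double bonds, C2-C5 and C3-C10. C2 bears a bromine atom and C5 a methyl group. The methylene carbons C8 and C7 separate the two double bonds: C8 stands between C2 and C10, C7 between C5 and C3. Each carries two hydrogens, among them H8 on C8 and H7 on C7. Two ring atoms lie between C8 and C7 on either way round the ring. The product `C[c:5]1[cH:7][cH:3][cH:10][cH:8][c:2]1Br` has a new arene ring, in which C8 and C7 each bear one hydrogen; the other product is dihydrogen, `[H][H]`. Geometries from B3LYP-D3(BJ)/def2-SVP; on them electronic energies in the gas phase, barriers from the reactant at its lowest located minimum. At M06-2X/def2-TZVP this step's barrier is 52.8 kcal/mol, at ωB97M-V/def2-TZVP 51.9 kcal/mol: a move by -0.9 kcal/mol. Eight of ten of the 100 steps of its class computed alike show a move between -1.0 kcal/mol and -0.4 kcal/mol, with a median of -0.8 kcal/mol: this step lies inside that span. Take the barrier at M06-2X/def2-TZVP of a next step computed alike and add the median of its class; the barrier at ωB97M-V/def2-TZVP should lie within 0.4 kcal/mol of that: the sum lay that near in eight of ten or more of the steps counted. With nothing added this step's barriers at M06-2X/def2-TZVP and at ωB97M-V/def2-TZVP lie 0.9 kcal/mol apart; adding the median gives 52.0 kcal/mol and leaves 0.1 kcal/mol: within the allowance. This step does not belong to the 100 steps counted.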